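Question: how high is the barrier for the addition of `CC(=O)C=[N+]=[N-]` to `C/C=C/[N+](=O)[O-]`, and what does that figure depend on?

Start from the drawn structures. In `CC(=O)[CH:6]=[N+:3]=[N-:8]` the carbon C6 carries an acetyl group and is joined to N3, which is joined to the terminal N8. In `C/[CH:9]=[CH:2]/[N+](=O)[O-]` the carbon C2 carries the nitro group and C9 carries a methyl group. C6-C2 forms and N8-C9 forms, and the reacting atoms make a ring of five atoms at the transition state, where the acetyl carbonyl group is s-trans to the C6-N3 double bond. The product is `CC(=O)[C@@H]1N=N[C@@H](C)[C@@H]1[N+](=O)[O-]`.

The forecaster reasoned that the nitro group would make the alkene a strong acceptor, while the acetyl group would weaken the nucleophilic character of the diazo carbon. It thought that the polarised nitroalkene would prefer to receive that carbon at its methyl-bearing end, so the pairing drawn was expected to cost extra. The forecaster judged that the climb should still stay moderate since both partners were thought to be activated. For the reaction energy, trading a pi bond and a dipole for two sigma bonds was expected to release much energy. The forecaster argued that the lost conjugation of the acetyl group with the diazo unit should temper that release.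

Now the convention: the level is ωB97M-V/def2-TZVP//B3LYP-D3(BJ)/def2-SVP in the gas phase and the energies are given in electronic energy, unless something else is named; a barrier is counted from the separated molecules. On the height of the saddle point, the blind forecast of 17.0 kcal/mol for the barrier in electronic energy above the separated molecules at ωB97M-V/def2-TZVP//B3LYP-D3(BJ)/def2-SVP in the gas phase was 1.2 kcal/mol too low, which counts as a hit. The blind forecast of -30.0 kcal/mol for the reaction energy in electronic energy between the separate, relaxed molecules of the two sides at ωB97M-V/def2-TZVP//B3LYP-D3(BJ)/def2-SVP in the gas phase was 1.3 kcal/mol too high, which counts as a hit.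

The figure depends on the level of theory applied to the same geometries: keeping the structures of the saddle point and of the minima on both sides as B3LYP-D3(BJ)/def2-SVP gave them, the barrier in electronic energy above the separated molecules in the gas phase is 13.8 kcal/mol at B3LYP-D3(BJ)/def2-SVP, 12.7 kcal/mol at B3LYP-D3(BJ)/6-31G(d), 16.7 kcal/mol at M06-2X/6-311+G(d,p), 16.5 kcal/mol at PBE0-D3(BJ)/def2-TZVP and 18.2 kcal/mol at ωB97M-V/def2-TZVP. Against the geometry's own level, set against B3LYP-D3(BJ)/def2-SVP, M06-2X/6-311+G(d,p)//B3LYP-D3(BJ)/def2-SVP raises the barrier, counted from the separated molecules, by 2.9 kcal/mol, both in electronic energy in the gas phase. Likewise, set against B3LYP-D3(BJ)/def2-SVP, PBE0-D3(BJ)/def2-TZVP//B3LYP-D3(BJ)/def2-SVP raises the barrier, counted from the separated molecules, by 2.7 kcal/mol, both in electronic energy in the gas phase.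

The medium comes next. In the calculation, going from the gas phase to a conductor-like polarizable continuum model of acetonitrile at B3LYP-D3(BJ)/def2-SVP, in electronic energy, raises the barrier, counted from the separated molecules, by 1.8 kcal/mol. With the other model of that solvent, going from the gas phase to the SMD (solvation model based on density) continuum model of acetonitrile at B3LYP-D3(BJ)/def2-SVP, in electronic energy, moves the barrier, counted from the separated molecules, by 1.0 kcal/mol, which counts as about the same. For toluene, going from the gas phase to the SMD (solvation model based on density) continuum model of toluene at B3LYP-D3(BJ)/def2-SVP, in electronic energy, raises the barrier, counted from the separated molecules, by 1.1 kcal/mol.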